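Let us start with the bonds, and you can follow them on the labelled reaction `[H]/N=N/[N:2]=[CH2:9].N/[CH:8]=[CH:5]\[CH3:4]>>[H]/N=N/[N:2]([CH3:9])[CH:8](N)[CH:5]=[CH2:4]`. Two bonds form: H4-C9 and C8-N2. One bond, C4-H4, breaks. Around them the drawn structures change as well. C4-C5 rises to a double bond, C8-C5 drops to a single bond, and C9-N2 drops to a single bond.

Who brings what? The molecule `[H]/N=N/[N:2]=[CH2:9]` carries N2 and the methylene end C9. The molecule `N/[CH:8]=[CH:5]\[CH3:4]` carries the methyl carbon C4 with H4, then C5, then C8 with its amino group. The hydrogen H4 goes across to C9, and N2 is joined to C8. Out comes a single molecule, `[H]/N=N/[N:2]([CH3:9])[CH:8](N)[CH:5]=[CH2:4]`.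

How many atoms take part at the saddle point? Count them with me: N2, C9, H4, C4, C5, C8. At the saddle point the reacting atoms form a ring of six.

The saddle point and the minima on both sides were optimised at B3LYP-D3(BJ)/def2-SVP. Every other level here is a single point on those geometries. Now the questions you need to carry along. How high is the barrier at the level of the geometries? What do the two other functionals, each with the other basis set, make of it? By how much does the number move?

A word on bookkeeping: what follows is electronic energy at B3LYP-D3(BJ)/def2-SVP in the gas phase wherever nothing else is named, with each barrier counted from the separated molecules.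

For the height of the climb, the calculation gives this result: on the geometries optimised at B3LYP-D3(BJ)/def2-SVP, the saddle point's and those of the minima on both sides, the barrier in electronic energy above the separated molecules in the gas phase comes to 31.1 kcal/mol at M06-2X/def2-TZVP, 32.4 kcal/mol at ωB97M-V/def2-TZVP and 21.4 kcal/mol at B3LYP-D3(BJ)/def2-SVP.

Now take the shifts against the level of the geometries, one functional at a time. In the calculation, going from B3LYP-D3(BJ)/def2-SVP to M06-2X/def2-TZVP//B3LYP-D3(BJ)/def2-SVP, in electronic energy in the gas phase, raises the barrier, counted from the separated molecules, by 9.7 kcal/mol.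

And the other functional? In the calculation, going from B3LYP-D3(BJ)/def2-SVP to ωB97M-V/def2-TZVP//B3LYP-D3(BJ)/def2-SVP, in electronic energy in the gas phase, raises the barrier, counted from the separated molecules, by 11.0 kcal/mol.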